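Student: How high is the barrier when a methyl group and a hydrogen atom both change places in one step, and what does the transition state look like?

Let me begin with what the forecaster could see. It had the two drawn structures, `[H]/[N:2]=[C:4](\N)C[CH:6]([NH2:7])[CH3:1]` and `[H]/[N:7]=[CH:6]/C[C:4](N)([NH2:2])[CH3:1]`, the list of bonds that change, and the level and medium of the calculation. It saw no energy, no length and no bond order. The drawings themselves say this much. The methyl carbon C1 stands on C6 and ends on C4, so C1-C6 breaks and C4-C1 forms. The hydrogen H7 stands on the amino nitrogen N7 and ends on N2, so N7-H7 breaks and N2-H7 forms. In the product C6 carries a double bond to N7, and C4 is a saturated carbon with two amino groups and the methyl group.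

Now the reasoning. The forecaster reasoned that a saturated carbon migrating along a chain, with no cation or radical to help, would be very costly. It pictured the methyl group as shared between two carbon atoms at once, with a poor geometry for bonding to either. The hydrogen transfer was expected to lower the cost somewhat, but the forecaster thought that it could not remove the basic cost of the bridging methyl group. The forecaster judged the product side to be less stable than the reactant side, so it expected a late transition state. There the methyl group should lie closer to C4 than a symmetric bridge would put it, and the hydrogen should already be largely moved to N2.

Then comes the calculation, starting with the geometry. The reacting atoms form a ring of six atoms at the saddle point, which has a single imaginary frequency of 452i cm-1. For the methyl group on its way, the optimised structure has C4-C1 measuring 2.44 Å at the transition state and C1-C6 measuring 2.28 Å. On that new carbon-carbon contact, the forecast of 2.10 Å for C4-C1 came out 0.34 Å too short. The guess that the methyl group would lie closer to C4 than in a symmetric bridge did not hold: it lies nearer to C6. The hydrogen is found with N2-H7 measuring 1.07 Å and N7-H7 measuring 1.72 Å. The forecast of 1.25 Å for N2-H7 came out 0.18 Å too long.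

How far has each bond come? A word on terms: by bond order is meant the Wiberg bond order in the IAO basis, by charge the IAO charge, at B3LYP-D3(BJ)/def2-SVP. For the hydrogen, N7-H7 has covered 84% of the way to its product bond order at the transition state, and N2-H7 has covered 82% of the way to its product bond order. For the methyl group, C1-C6 has covered 66% of the way to its product bond order, and C4-C1 has covered 24% of the way to its product bond order. As for the sequence, along the path N7-H7 and N2-H7 change together, and along the path C1-C6 changes before C4-C1. Over the whole set, on average the four forming and breaking bonds stand at 64% of their change in bond order at the transition state. Where the saddle point lies on the path is the next question: the blind forecast that the transition state would be late holds: this is a late transition state.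

The charge on the migrating carbon can be followed too: the calculation finds C1 with a charge of -0.40 e at the reactant end of the path and C1 with a charge of -0.64 e at the transition state.

Your question about the height remains. One convention beforehand: energies are given in electronic energy at ωB97M-V/def2-TZVP//B3LYP-D3(BJ)/def2-SVP in the gas phase, unless something else is named, and a barrier is counted from the minimum at the reactant end of the path. The two ends of the path are separated by a reaction energy of 8.5 kcal/mol in electronic energy between the minima at the two ends of the path at ωB97M-V/def2-TZVP//B3LYP-D3(BJ)/def2-SVP in the gas phase. The climb to the saddle point comes out as a 75.6 kcal/mol barrier in electronic energy above the minimum at the reactant end of the path at ωB97M-V/def2-TZVP//B3LYP-D3(BJ)/def2-SVP in the gas phase. Set against this number, the blind forecast of 68.0 kcal/mol for the barrier in electronic energy above the minimum at the reactant end of the path at ωB97M-V/def2-TZVP//B3LYP-D3(BJ)/def2-SVP in the gas phase came out 7.6 kcal/mol too low.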